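The forecaster's first thought on seeing the structures was that the alkene should be essentially unactivated, since the cyano group would exert only a mild pull from one carbon away.

The step as drawn, for my own reference: `CCC(=O)[N-:3][N+:9](C)=[CH2:6].N#CC[CH:1]=[CH2:5]>>CCC(=O)[N:3]1[N:9](C)[CH2:6][CH2:5][C@H:1]1CC#N`. The step drawn here, read from left to right, is a 1,3-dipolar cycloaddition of an azomethine imine to an alkene. Partner A is `[CH2:6]=[N+:9](C)[N-:3]C(=O)CC`, which bears N3, C6 and N9, and partner B is `[CH2:5]=[CH:1]CC#N`, which bears C1 and C5. On the dipole, N3 carries the acyl group and the formal negative charge, N9 carries a methyl group and the formal positive charge, and C6 is the methylene end. On the alkene, C1 carries the cyanomethyl group and C5 is the open terminus. Two bonds form, C6-C5 and N3-C1. The drawn double bonds C6-N9 and C5-C1 each drop to a single bond. The product is a saturated five-membered ring with two adjacent nitrogens.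

The forecaster reasoned that C6 and C5 would join as two soft carbon ends. It reasoned that N3 would be a harder, more electronegative atom attacking a substituted carbon. From this it expected the carbon-carbon distance to stay the shorter one at the saddle point and the nitrogen-carbon distance the longer one. The forecaster assumed that the unactivated alkene and the stabilised acylated dipole would fix the electronic barrier. It expected the cost of bringing two molecules together in a free energy treatment to raise that barrier further. It reasoned that bonds still above their final lengths and a ring only partly closed would make the transition state early.

Now the calculation. The saddle point here is the endo one, located with a single imaginary frequency of 352i cm-1, and the path runs in one stage. Along that mode, C6-C5 makes up 76% of the stretching of the two forming bonds in the imaginary mode, and N3-C1 makes up 24% of the stretching of the two forming bonds in the imaginary mode.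

Geometry comes next. For the carbon-carbon contact the optimised structure has C6-C5 measuring 2.16 Å at the transition state; the forecast of 2.20 Å for C6-C5 proved 0.04 Å too long, which counts as a hit. The nitrogen-carbon contact stands at N3-C1 measuring 2.30 Å, and the forecast of 2.40 Å for N3-C1 proved 0.10 Å too long, which counts as a hit. For scale, the finished ring has C6-C5 measuring 1.54 Å at the product end of the path and N3-C1 measuring 1.47 Å.

Lengths alone leave the bonding open, so I want bond orders as well. By bond order is meant the Wiberg bond order in the IAO basis, by charge the IAO charge, at B3LYP-D3(BJ)/def2-SVP. In the partly made ring, the bond order of C6-C5 at the transition state, 0.39, is larger than that of N3-C1, 0.28. The two bonds drawn double carry a bond order of 1.40 for C6-N9 at the transition state and a bond order of 1.55 for C5-C1. As for progress, C6-C5 has covered 39% of the way to its product bond order, and N3-C1 has covered 29% of the way to its product bond order. The two forming bonds have made 34% of their change in bond order on average, with a synchronicity of 0.84 at the transition state. On the position of the saddle point along the path, the blind forecast that the transition state would be early holds: this is an early transition state. The partners at this point hold a net charge of 0.01 e on partner A at the transition state and a net charge of -0.01 e on partner B at the transition state.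

Energies remain, and they need their convention stated. The setting, unless another is named: free energy (harmonic, 1 atm), ωB97M-V/def2-TZVP//B3LYP-D3(BJ)/def2-SVP, the gas phase, with a barrier measured from the separated molecules. The separate partners have their frontier orbitals spaced by a gap of 5.8 eV from the HOMO of partner A to the LUMO of partner B at B3LYP-D3(BJ)/def2-SVP and a gap of 6.0 eV from the HOMO of partner B to the LUMO of partner A at B3LYP-D3(BJ)/def2-SVP. Reaching the saddle point means bending both molecules, and the electronic distortion energy of partner B at B3LYP-D3(BJ)/def2-SVP in the gas phase, 9.1 kcal/mol, is smaller than that of partner A, 14.6 kcal/mol. Once bent, the partners meet with an electronic interaction energy of -18.9 kcal/mol between the two distorted partners at the transition state at B3LYP-D3(BJ)/def2-SVP in the gas phase. The whole step carries a -34.7 kcal/mol reaction energy in free energy (harmonic, 1 atm) between the separate, relaxed molecules of the two sides at ωB97M-V/def2-TZVP//B3LYP-D3(BJ)/def2-SVP in the gas phase. The climb on the purely electronic surface comes to a barrier of 4.7 kcal/mol in electronic energy above the separated molecules at B3LYP-D3(BJ)/def2-SVP in the gas phase. The number to remember is a barrier of 26.7 kcal/mol in free energy (harmonic, 1 atm) above the separated molecules at ωB97M-V/def2-TZVP//B3LYP-D3(BJ)/def2-SVP in the gas phase; the blind forecast of 26.0 kcal/mol for the barrier in free energy (harmonic, 1 atm) above the separated molecules at ωB97M-V/def2-TZVP//B3LYP-D3(BJ)/def2-SVP in the gas phase proved 0.7 kcal/mol too low, which counts as a hit.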